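What can be read off before anything is computed? Start with the drawing: `COC(=O)C[C:7]#[N+:3][S-:4].C[C:1](C)=[N:5]CC#N>>COC(=O)C[C:7]1=[N:3][S:4][N:5](CC#N)[C:1]1(C)C`. C7 carries a methylene group that leads on to a methyl ester, and C7 is drawn triple-bonded to N3, which bears the formal positive charge. S4 hangs on N3 and bears the formal negative charge. In the other partner, C1 carries two methyl groups and is drawn double-bonded to N5, and N5 carries a methylene group with a cyano group at its end. Neither the ester group nor the cyano group stands on a reacting atom. C7-C1 forms and S4-N5 forms. C1-N5 drops to a single bond and C7-N3 drops to a double bond. The product holds a five-membered ring.

The step drawn here, read from left to right, is a 1,3-dipolar cycloaddition of a nitrile sulfide to an imine. This way round is one of two ways in which these two partners could add; calculation alone does not settle which way such partners take in an experiment.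

The drawing names the bonds and says nothing of the cost. Four things have to be known. How high is the saddle point? From what is that height counted? Does the height stay put when the method changes? And where does the step end?

A height needs terms of reference: unless something else is named, an energy here is an electronic energy at ωB97M-V/def2-TZVP on geometries from B3LYP-D3(BJ)/def2-SVP in the gas phase and a barrier is counted from the separated molecules. On those terms the calculation gives a barrier of 15.1 kcal/mol at ωB97M-V/def2-TZVP//B3LYP-D3(BJ)/def2-SVP in the gas phase, in electronic energy, above the separated molecules.

A sceptic asks next what the separated molecules are worth as a start. The two partners also form a complex, the minimum at the reactant end of the path, and that minimum is a starting point of its own. What does the same saddle point stand at from there? The calculation finds a barrier of 27.3 kcal/mol at ωB97M-V/def2-TZVP//B3LYP-D3(BJ)/def2-SVP in the gas phase, in electronic energy, above the complex of the two partners.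

How far apart do the two zeros lie on the method that made the geometries? Counted from the complex of the two partners the barrier in electronic energy at B3LYP-D3(BJ)/def2-SVP in the gas phase is 15.7 kcal/mol higher than counted from the separated molecules. The depth of the complex is no sharp number here: in a double-zeta basis close partners borrow each other's basis functions, and that lowers both the complex and the transition state by a few kcal/mol against the separated molecules.

The geometries stay as they are for the next question. What does each method make of the height when the structures are held fixed? On the geometries optimised at B3LYP-D3(BJ)/def2-SVP, the saddle point's and those of the minima on both sides, the barrier in electronic energy above the separated molecules in the gas phase comes to 7.6 kcal/mol at B3LYP-D3(BJ)/def2-SVP, 14.9 kcal/mol at M06-2X/6-311+G(d,p), 16.9 kcal/mol at M06-2X/def2-TZVP, 18.3 kcal/mol at ωB97X-D/def2-TZVP and 15.1 kcal/mol at ωB97M-V/def2-TZVP.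

Each of these numbers can also be read as a shift against the method that made the geometries. Read that way, going from B3LYP-D3(BJ)/def2-SVP to M06-2X/6-311+G(d,p)//B3LYP-D3(BJ)/def2-SVP, in electronic energy in the gas phase, raises the barrier, counted from the separated molecules, by 7.3 kcal/mol. In the same way, going from B3LYP-D3(BJ)/def2-SVP to M06-2X/def2-TZVP//B3LYP-D3(BJ)/def2-SVP, in electronic energy in the gas phase, raises the barrier, counted from the separated molecules, by 9.3 kcal/mol, and going from B3LYP-D3(BJ)/def2-SVP to ωB97X-D/def2-TZVP//B3LYP-D3(BJ)/def2-SVP, in electronic energy in the gas phase, raises the barrier, counted from the separated molecules, by 10.7 kcal/mol.

That leaves the far end of the path. Where does the step lead?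

The step has a reaction energy of -15.4 kcal/mol at B3LYP-D3(BJ)/def2-SVP in the gas phase, in electronic energy, between the minima at the two ends of the path. It also has a reaction energy of -26.1 kcal/mol at ωB97M-V/def2-TZVP//B3LYP-D3(BJ)/def2-SVP in the gas phase, in electronic energy, between the minima at the two ends of the path.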